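The reactant `[H]/N=[C:4](/C/[CH:5]=[CH:3]\O)[O:7]C` can be read atom by atom. C4 is the carbon of a carbon-nitrogen double bond; it carries the methoxy oxygen O7 and a methylene group. That methylene leads on to C5, which is doubly bonded to C3, and C3 bears a hydroxyl group. In the product `[H]/N=[C:4]1/C[CH:5]1[CH:3](O)[O:7]C` the methylene, C4 and C5 make up a three-membered ring, the carbon-nitrogen double bond stands outside that ring, and C3 carries both the hydroxyl group and the methoxy group. The drawn structures therefore demand three events: C4-C5 forms, C3-O7 forms, and C4-O7 breaks. Alongside them, C3-C5 drops to a single bond. At the saddle point the reacting atoms C3, C5, C4 and O7 form a ring of four atoms.

From the structures alone, a forecaster reasoned as follows. The forecaster pictured C5 pushing into C4 and expelling the methoxy group. It reasoned that the departing oxygen would stay near C3, and that C3 would carry positive character steadied by the neighbouring hydroxyl oxygen. The breaking of C4-O7 was therefore expected to come before the closing of C3-O7. The forecaster inferred that the path would pass through a ring-closed region ahead of the new carbon-oxygen bond, so two stages over one saddle point were expected. The forecaster judged the product to be costly, since a small ring would be built and the conjugation of both ends would be given up. A transition state lying late on the path was expected on that account. The same costs, along with a poor arrangement for the migration, should in the forecaster's view add up to the height it committed to.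

Two conventions are needed for following the computed path. On energies, energies are given in electronic energy at B3LYP-D3(BJ)/def2-SVP in the gas phase, unless something else is named, and a barrier is counted from the minimum at the reactant end of the path. On bonding, by bond order is meant the Wiberg bond order in the IAO basis.

What deserves attention at the reactant end of the stretch is where O7 stands relative to its old and its new carbon partner. The calculation finds that at 1% of the stretch of the path in which the bonds change the electronic energy at B3LYP-D3(BJ)/def2-SVP in the gas phase is 33.2 kcal/mol above the minimum at the reactant end of the path, with C4-C5 at 2.28 Å (bond order 0.03), C3-O7 at 2.24 Å (0.05), C4-O7 at 1.40 Å (0.95).

The next thing to ask is where the top of the path lies. Here the transition state comes at 51% of the stretch of the path in which the bonds change. On its position: the blind forecast that the transition state would be late does not hold: judged by how far the bond changes have come, the transition state is central. The relative progress of the carbon-carbon bond is given in two statements: at the transition state, C4-C5 is less advanced than C3-O7, and at the transition state, C4-O7 is further along than C4-C5. The forecast that the ring would close ahead of the new carbon-oxygen bond therefore does not hold.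

How do the two carbon-oxygen bonds stand to one another along the path? As to that sequence, the blind forecast that C4-O7 would change before C3-O7 along the path stays open: the calculation does not settle it. The forecast that the path would run in two stages does not hold: the path has a single stage.

At the product end the same three distances are the ones to inspect, now with the three-membered ring in view. In the computed path, at 98% of the stretch of the path in which the bonds change the electronic energy at B3LYP-D3(BJ)/def2-SVP in the gas phase is 44.9 kcal/mol above the minimum at the reactant end of the path, with C4-C5 at 1.55 Å (bond order 0.91), C3-O7 at 1.42 Å (0.90), C4-O7 at 2.20 Å (0.05).

There remains the height of the saddle point. The path itself has a barrier of 76.8 kcal/mol in electronic energy above the minimum at the reactant end of the path at B3LYP-D3(BJ)/def2-SVP in the gas phase. A second treatment on the same geometries yields a barrier of 78.4 kcal/mol in electronic energy above the minimum at the reactant end of the path at ωB97M-V/def2-TZVP//B3LYP-D3(BJ)/def2-SVP in the gas phase. For the height, the blind forecast of 45.0 kcal/mol for the barrier in electronic energy above the minimum at the reactant end of the path at B3LYP-D3(BJ)/def2-SVP in the gas phase was 31.8 kcal/mol too low.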